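The ring to watch has five atoms at the saddle point of `Cl[C:8]#[N+:6][N-:9]c1ccccc1.C[C:5](CC(F)(F)F)=[O:7]>>C[C@:5]1(CC(F)(F)F)[N:9](c2ccccc2)[N:6]=[C:8](Cl)[O:7]1`: C8, N6 and N9 from the one molecule, C5 and O7 from the other. On the left, C8 carries the chlorine and is triple-bonded to N6. N6 bears a formal plus charge, and N9 bears a formal minus charge and the phenyl ring. In the other molecule, C5 carries a methyl group and a trifluoroethyl group and is double-bonded to O7. Two bonds form, C8-O7 and N9-C5. O7-C5 drops to a single bond, and C8-N6 is drawn as a double bond in the product, where C8 keeps its chlorine. The step drawn here, read from left to right, is a 1,3-dipolar cycloaddition of a nitrile imine to a carbonyl group.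

A drawing shows which bonds change, and it carries no energy. How high is the barrier for this pair, and from which starting point is it counted? Does one level of theory give the same number as the next? The saddle point and the minima on both sides were optimised at B3LYP-D3(BJ)/def2-SVP, and the other levels here are single points on those structures.

Throughout, the level is B3LYP-D3(BJ)/def2-SVP in the gas phase, the energies are given in electronic energy and a barrier is counted from the separated molecules, unless something else is named. The optimised saddle point carries a barrier that comes to 0.3 kcal/mol in electronic energy above the separated molecules at B3LYP-D3(BJ)/def2-SVP in the gas phase. The two partners also have a complex of their own on the path, and that starting point gives a barrier that comes to 8.0 kcal/mol in electronic energy above the complex of the two partners at B3LYP-D3(BJ)/def2-SVP in the gas phase. Counted from the complex of the two partners the barrier in electronic energy at B3LYP-D3(BJ)/def2-SVP in the gas phase is 7.7 kcal/mol higher than counted from the separated molecules. One caution: in a basis of this size each partner borrows the other's basis functions once the two are close, which lowers the complex and the transition state by a few kcal/mol against the separated molecules (basis-set superposition).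

Now the other two levels, on those very structures. The level that shares its basis set with the geometry's own level has a barrier that comes to 10.0 kcal/mol in electronic energy above the separated molecules at B3LYP/def2-SVP//B3LYP-D3(BJ)/def2-SVP in the gas phase. The third level, with another basis set, has a barrier that comes to 10.0 kcal/mol in electronic energy above the separated molecules at B3LYP/6-31G(d)//B3LYP-D3(BJ)/def2-SVP in the gas phase.

Next comes the far end of the step, the product `C[C@@]1(CC(F)(F)F)OC(Cl)=NN1c1ccccc1` set against the two starting molecules. The geometry's own level gives a reaction energy that comes to -51.2 kcal/mol in electronic energy between the separate, relaxed molecules of the two sides at B3LYP-D3(BJ)/def2-SVP in the gas phase. The level with the shared basis set gives a reaction energy that comes to -41.9 kcal/mol in electronic energy between the separate, relaxed molecules of the two sides at B3LYP/def2-SVP//B3LYP-D3(BJ)/def2-SVP in the gas phase. The third level gives a reaction energy that comes to -41.7 kcal/mol in electronic energy between the separate, relaxed molecules of the two sides at B3LYP/6-31G(d)//B3LYP-D3(BJ)/def2-SVP in the gas phase.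

Back to the barrier, and to the gap between levels, in the order used above. For the level with the shared basis set, going from B3LYP-D3(BJ)/def2-SVP to B3LYP/def2-SVP//B3LYP-D3(BJ)/def2-SVP, in electronic energy in the gas phase, raises the barrier, counted from the separated molecules, by 9.7 kcal/mol. For the third level, going from B3LYP-D3(BJ)/def2-SVP to B3LYP/6-31G(d)//B3LYP-D3(BJ)/def2-SVP, in electronic energy in the gas phase, raises the barrier, counted from the separated molecules, by 9.7 kcal/mol.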